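`[CH:6]#[N+:5][NH-:8].COC(=O)[C:9]#[C:7]C(F)(F)F`

Let us start with the bonds. C6-C7 forms and N8-C9 forms, and these two new bonds join `[CH:6]#[N+:5][NH-:8]` to the alkyne `COC(=O)[C:9]#[C:7]C(F)(F)F`. C6 and N8 are the two ends of the three-atom partner, with N5 between them. C7 carries the trifluoromethyl group and C9 carries the ester group. The reacting atoms make a ring of five at the saddle point, and what we draw on the right is `COC(=O)[c:9]1[nH:8][n:5][cH:6][c:7]1C(F)(F)F`.

Now somebody asks us for the barrier. How high is it, and which quantity do we mean by that word? We fix a convention: energies are given in electronic energy at ωB97M-V/def2-TZVP//B3LYP-D3(BJ)/def2-SVP in the gas phase, unless something else is named, and a barrier is counted from the separated molecules.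

For the bare number, our saddle point stands at a 0.1 kcal/mol barrier in electronic energy above the separated molecules at ωB97M-V/def2-TZVP//B3LYP-D3(BJ)/def2-SVP in the gas phase. We keep that on the board and change the kind of energy, one rung at a time. With the vibrational ground state counted in, we write a 1.3 kcal/mol barrier in electronic energy with zero-point energy above the separated molecules at ωB97M-V/def2-TZVP//B3LYP-D3(BJ)/def2-SVP in the gas phase. One rung on, the thermal terms leave us with a 0.7 kcal/mol barrier in enthalpy above the separated molecules at ωB97M-V/def2-TZVP//B3LYP-D3(BJ)/def2-SVP in the gas phase. What does the free energy do? Here we find that going from electronic energy to free energy (harmonic, 1 atm) at B3LYP-D3(BJ)/def2-SVP in the gas phase raises the barrier, counted from the separated molecules, by 14.1 kcal/mol. On our chosen footing this appears as a 14.2 kcal/mol barrier in free energy (harmonic, 1 atm) above the separated molecules at ωB97M-V/def2-TZVP//B3LYP-D3(BJ)/def2-SVP in the gas phase.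

Next comes the treatment of the soft vibrations. After Grimme, the entropy of each vibration is placed between that of a harmonic oscillator and that of a free rotor, closer to the rotor the softer the vibration is, while zero-point energy and enthalpy stay harmonic. Treated this way, the same saddle point has a 14.0 kcal/mol barrier in free energy (low modes after Grimme, 1 atm) above the separated molecules at ωB97M-V/def2-TZVP//B3LYP-D3(BJ)/def2-SVP in the gas phase. Then the standard state: with the harmonic entropies we get a 12.3 kcal/mol barrier in free energy (harmonic, 1 M) above the separated molecules at ωB97M-V/def2-TZVP//B3LYP-D3(BJ)/def2-SVP in the gas phase, and with both changes made we arrive at a 12.1 kcal/mol barrier in free energy (low modes after Grimme, 1 M) above the separated molecules at ωB97M-V/def2-TZVP//B3LYP-D3(BJ)/def2-SVP in the gas phase.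

Now we go back to the bare number and keep the geometries fixed. What do other levels say? Side by side, the barrier in electronic energy above the separated molecules in the gas phase, always with the saddle point and the minima on both sides as optimised at B3LYP-D3(BJ)/def2-SVP, comes to -3.0 kcal/mol at B3LYP-D3(BJ)/def2-SVP, -0.2 kcal/mol at B3LYP-D3(BJ)/def2-TZVP, 0.6 kcal/mol at M06-2X/def2-TZVP and 0.1 kcal/mol at ωB97M-V/def2-TZVP. Counted against the geometry's own level, going from B3LYP-D3(BJ)/def2-SVP to B3LYP-D3(BJ)/def2-TZVP//B3LYP-D3(BJ)/def2-SVP, in electronic energy in the gas phase, raises the barrier, counted from the separated molecules, by 2.8 kcal/mol. For the other functional, going from B3LYP-D3(BJ)/def2-SVP to M06-2X/def2-TZVP//B3LYP-D3(BJ)/def2-SVP, in electronic energy in the gas phase, raises the barrier, counted from the separated molecules, by 3.6 kcal/mol.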